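Let us put `C=[C:2]=[C:9](O)[CH:8](C)[CH:3]=O>>C=[C:2]([CH:3]=O)/[C:9](O)=[CH:8]/C` on the board and start where the forecaster started. The forecaster pictured the formyl carbon C3 wandering along a frame of three carbons, bridging both ends of that frame at once. To the forecaster this was a sigmatropic shift of an acyl group through a small cyclic array. It reasoned that overlap in such an array would be poor, and that the hydroxyl group on C9 would only partly make up for that. On that argument the climb was expected to be costly. The forecaster thought that the migrating carbon would stand a good way from both partners at the top of the path. It expected the forming bond to be the longer of the two, since it assumed that the energy released would pull the saddle toward the reactant side. Overall the forecaster judged that the transition state would be central.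

Now we read the drawing ourselves. In `C=[C:2]=[C:9](O)[CH:8](C)[CH:3]=O` the aldehyde carbon C3 hangs on C8, which also carries a methyl group. C8 is joined to C9, the carbon with the hydroxyl group, and C9 is joined to C2, the middle carbon of the allene. In `C=[C:2]([CH:3]=O)/[C:9](O)=[CH:8]/C` the aldehyde sits on C2. So C2-C3 forms and C3-C8 breaks. The reacting atoms C2, C3, C8 and C9 make a ring of four atoms at the transition state.

Where does C3 stand at the saddle point? We begin with the new bond, for which the optimised structure has a C2-C3 distance of 1.84 Å at the transition state. On this distance, the forecast of 2.25 Å for C2-C3 is 0.41 Å longer than the calculated value. Its end value is a C2-C3 distance of 1.49 Å at the product end of the path. Then the old bond: it starts with a C3-C8 distance of 1.53 Å at the reactant end of the path, and in the calculation it reaches a C3-C8 distance of 1.83 Å at the transition state. The forecast of 2.10 Å for C3-C8 is 0.27 Å longer than the calculated value.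

Next we ask what it costs to get there. One convention before we write an energy on the board: energies are given in electronic energy at ωB97M-V/def2-TZVP//B3LYP-D3(BJ)/def2-SVP in the gas phase, unless something else is named, and a barrier is counted from the minimum at the reactant end of the path. The calculation gives a barrier in electronic energy above the minimum at the reactant end of the path at ωB97M-V/def2-TZVP//B3LYP-D3(BJ)/def2-SVP in the gas phase that comes to 46.2 kcal/mol. For this climb, the blind forecast of 36.0 kcal/mol for the barrier in electronic energy above the minimum at the reactant end of the path at ωB97M-V/def2-TZVP//B3LYP-D3(BJ)/def2-SVP in the gas phase lies 10.2 kcal/mol under the calculated value. Across the whole step we find a -19.9 kcal/mol reaction energy in electronic energy between the minima at the two ends of the path at ωB97M-V/def2-TZVP//B3LYP-D3(BJ)/def2-SVP in the gas phase.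

What remains is the place of the saddle point between the two ends. For that we need a second convention: bond orders are Wiberg bond orders in the IAO basis and charges are IAO charges, at B3LYP-D3(BJ)/def2-SVP. The two bonds to C3 show a C2-C3 bond order of 0.53 at the transition state and a C3-C8 bond order of 0.57. Within the frame we see a C9-C8 bond order of 1.14 and a C9-C2 bond order of 1.20. In terms of progress, C2-C3 has covered 50% of the way to its product bond order, and C3-C8 has covered 41% of the way to its product bond order. On average the two forming and breaking bonds stand at 46% of their change in bond order. Turning to the look of the saddle point, the blind forecast that the transition state would be central holds: this is a central transition state.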